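Let us start with what is drawn on the board. The dipole is `[CH:6]#[N+:8][O-:1]`, with a hydrogen on C6, then N8, then O1 bearing the formal negative charge. Its partner is `CO[C:2]1=[CH:5]CCCC1=O`, a six-membered ring. C2 carries the methoxy group and sits next to the ring carbonyl, while C5 carries a hydrogen and a ring methylene. C6-C5 forms and O1-C2 forms, and the product is `CO[C@@:2]12[O:1][N:8]=[CH:6][C@@H:5]1CCCC2=O`, in which C2 has four non-hydrogen neighbours.

What would one say from the structures alone? The forecaster reasoned that the carbonyl would help the alkene take up the dipole, and that the methoxy group would partly offset this help. It thought that the fully substituted C2 would be awkward for O1 to reach, and that the alkene would have to give up its conjugation with the carbonyl. The forecaster judged the small dipole to be reactive, so it expected a barrier somewhat above that of a plain alkene. For the reaction energy the forecaster argued that trading two pi bonds for two sigma bonds should release much energy, and that the lost conjugation should trim the gain.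

Now we need a convention: unless something else is named, an energy here is an electronic energy at ωB97M-V/def2-TZVP on geometries from B3LYP-D3(BJ)/def2-SVP in the gas phase, and a barrier is counted from the separated molecules. For the saddle point, whose reacting atoms form a ring of five, we get a 12.2 kcal/mol barrier in electronic energy above the separated molecules at ωB97M-V/def2-TZVP//B3LYP-D3(BJ)/def2-SVP in the gas phase. On the height of the climb, the blind forecast of 14.0 kcal/mol for the barrier in electronic energy above the separated molecules at ωB97M-V/def2-TZVP//B3LYP-D3(BJ)/def2-SVP in the gas phase lies 1.8 kcal/mol over the calculated value and counts as a hit. The blind forecast of -38.0 kcal/mol for the reaction energy in electronic energy between the separate, relaxed molecules of the two sides at ωB97M-V/def2-TZVP//B3LYP-D3(BJ)/def2-SVP in the gas phase lies 11.2 kcal/mol over the calculated value.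

Next we walk through the kinds of energy. With the vibrations' lowest level included, going from electronic energy to electronic energy with zero-point energy at B3LYP-D3(BJ)/def2-SVP in the gas phase raises the barrier, counted from the separated molecules, by 1.1 kcal/mol. One step on, going from electronic energy to enthalpy at B3LYP-D3(BJ)/def2-SVP in the gas phase moves the barrier, counted from the separated molecules, by 0.3 kcal/mol, which counts as about the same. The free energy comes next: going from electronic energy to free energy (low modes after Grimme, 1 atm) at B3LYP-D3(BJ)/def2-SVP in the gas phase raises the barrier, counted from the separated molecules, by 12.4 kcal/mol. The standard state of a free energy for dissolved species is a fixed reference concentration of each species in place of a reference pressure. With that state chosen we write down a 22.7 kcal/mol barrier in free energy (low modes after Grimme, 1 M) above the separated molecules at ωB97M-V/def2-TZVP//B3LYP-D3(BJ)/def2-SVP in the gas phase.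

Finally, from where do we count? The two partners form a complex on the way in, and from that zero the calculation has a 14.3 kcal/mol barrier in electronic energy above the complex of the two partners at ωB97M-V/def2-TZVP//B3LYP-D3(BJ)/def2-SVP in the gas phase.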